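The reactant end of the path holds two separate molecules, with every bond as drawn on the left of this scheme: `C/[N:5]=[N+:8](\C)[N-:2]C.C[C:1]#[C:4]C(F)(F)F>>C[N:5]1[N:8](C)[N:2](C)[C:4](C(F)(F)F)=[C:1]1C`. The step drawn here, read from left to right, is a 1,3-dipolar cycloaddition of an azimine to an alkyne. The azimine is `C/[N:5]=[N+:8](\C)[N-:2]C`, an open chain of three nitrogen atoms. Its terminal atom N5 carries a methyl group and is joined by a double bond to the middle atom N8. N8 bears the formal positive charge and a methyl group of its own. The other terminal atom, N2, bears the formal negative charge and a third methyl group, and a single bond joins it to N8. The alkyne is `C[C:1]#[C:4]C(F)(F)F`. Its triple bond joins C1 and C4, and neither carbon carries a hydrogen. C1 carries a methyl group and C4 carries a trifluoromethyl group, so the two alkyne carbons bear different groups, while the three nitrogens all bear the same one.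

The scheme pairs the ends of the two molecules in one way. N5, the nitrogen of the double bond, meets C1, the carbon with the methyl group. N2, the nitrogen with the negative charge, meets C4, the carbon with the trifluoromethyl group. Two bonds form in this step: N5-C1 and N2-C4. No bond breaks as drawn. N5-N8 drops to a single bond. C1-C4 is a triple bond in the alkyne and a double bond in the product. N8-N2 is drawn as a single bond on both sides of the scheme.

The product is `C[N:5]1[N:8](C)[N:2](C)[C:4](C(F)(F)F)=[C:1]1C`, drawn with no formal charges. It is a five-membered ring, and going round it one meets N5, N8, N2, C4 and C1. The three ring nitrogens stand in a row, each with its methyl group. The two ring carbons share the double bond, with the methyl group on C1 and the trifluoromethyl group on C4. At the saddle point, the reacting atoms N5, N8, N2, C4 and C1 form a ring of five atoms.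

Counted from the complex of the two partners, the energies are electronic, at B3LYP-D3(BJ)/def2-SVP in the gas phase; how far a bond has come is measured by the share made of its change in Wiberg bond order from end to end of the path. 15.6 kcal/mol is the barrier, -46.7 kcal/mol the reaction energy. The saddle point in numbers: N5-C1 2.17 Å (bond order 0.32) and N2-C4 2.19 Å (bond order 0.29). The 158 steps of its class, computed alike, have a median of 30% for how far the two forming bonds have come at the saddle point, and eight of ten lie between 28% and 32%; here it is 28% on the mean: this step lies at the lower edge of that span, within a point of its end. Up to a reaction energy of -51.5 kcal/mol, their median, these steps make up the more downhill half, with saddle points at a median of 29%; the other half at 30%: within a point of each other: in this class the two halves do not part; this step is of the less downhill half. Three classes computed alike, in the order of their median reaction energies, each with that median and with the median of how far the bonds have come at its saddle points: this step's own class, 158 steps: -51.5 kcal/mol, 30%; 90 steps of the kind a Wolff rearrangement: -23.2 kcal/mol, 40%; 34 steps of the kind a Nazarov cyclisation: -2.8 kcal/mol, 45%. Within 2 points of the median of this step's class: there lie eight of ten or more of its steps, and so much a next step of the class has to allow for. At the more reliable ωB97M-V/def2-TZVP the median reaction energy for the Wolff rearrangement would be about -33 kcal/mol in place of -23.2 kcal/mol.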